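Let us start with what is on the board. Both reactions use the same aldehyde, `CC(C)[CH:5]=[O:3]`. One ketene is `C[Si](C)(C)[CH:2]=[C:8]=O`, carrying a trimethylsilyl group, and the other is `O=[C:8]=[CH:2]F`, carrying a fluorine. The varied group sits on C2, the terminal ketene carbon, and C2 is itself a reacting atom: C2-C5 is a new bond, and so is C8-O3, from the central ketene carbon to the aldehyde oxygen. C2-C8 drops to a single bond, and so does C5-O3. The isopropyl group sits on C5. The products, `CC(C)[C@@H]1OC(=O)[C@H]1[Si](C)(C)C` and `CC(C)[C@@H]1OC(=O)[C@H]1F`, are four-membered lactones.

The forecaster reasoned that fluorine would pull electron density out of the cumulene and sharpen C8 as an electrophile. It expected this to ease the approach of O3. The forecaster expected the trimethylsilyl group to do the opposite: to lower the energy of the ketene and dull C8. It also thought that this large group on C2 would press on the isopropyl group on C5. The forecaster expected the fluoro member to have the lower barrier, and it guessed a definite gap between the two.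

Barriers are counted from the separated molecules; unless something else is named they are given in electronic energy, in the gas phase, at ωB97M-V/def2-TZVP//B3LYP-D3(BJ)/def2-SVP. On the ordering of the pair, the blind forecast that the fluoro member would have the lower barrier holds: the barrier in electronic energy above the separated molecules at ωB97M-V/def2-TZVP//B3LYP-D3(BJ)/def2-SVP in the gas phase for the trimethylsilyl member, 29.6 kcal/mol, is higher than that for the fluoro member, 11.3 kcal/mol. The blind forecast of 5.0 kcal/mol for the gap by which the fluoro member would lie below the other, both barriers taken in electronic energy above the separated molecules at ωB97M-V/def2-TZVP//B3LYP-D3(BJ)/def2-SVP in the gas phase, came out 13.3 kcal/mol too small. Read from one member to the other, the barrier in electronic energy above the separated molecules at ωB97M-V/def2-TZVP//B3LYP-D3(BJ)/def2-SVP in the gas phase of the trimethylsilyl member lies 18.3 kcal/mol above that of the fluoro member.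

Now we take the transition state of each member and go through it bond by bond. The bond orders are of Wiberg's kind, in the IAO basis, at B3LYP-D3(BJ)/def2-SVP. The varied group stands on C2. The next bond to ask about is C2-C5. The share of its change in bond order that C2-C5 has made at the transition state of the fluoro member, 23%, is smaller than that at the transition state of the trimethylsilyl member, 35%. The partner of that bond is C8-O3, at the carbon next to C2. Here the share of its change in bond order that C8-O3 has made at the transition state of the trimethylsilyl member, 45%, is larger than that at the transition state of the fluoro member, 37%.

How do the two bonds look as a pair? The mean share of their change in bond order that the two forming bonds have made at the transition state of the fluoro member, 30%, is smaller than that at the transition state of the trimethylsilyl member, 40%, and the transition state is early in both members. How evenly do they change? The synchronicity at the transition state of the fluoro member, 0.75, is smaller than that at the transition state of the trimethylsilyl member, 0.88.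

Where does each step end once the ring has closed? The reaction energy in electronic energy between the separate, relaxed molecules of the two sides at ωB97M-V/def2-TZVP//B3LYP-D3(BJ)/def2-SVP in the gas phase for the trimethylsilyl member, -26.8 kcal/mol, is higher than that for the fluoro member, -45.8 kcal/mol. We can also write up the barriers at the level of the geometries: the barrier in electronic energy above the separated molecules at B3LYP-D3(BJ)/def2-SVP in the gas phase for the trimethylsilyl member, 25.9 kcal/mol, is higher than that for the fluoro member, 8.0 kcal/mol.

Does the share of C2-C5 go along with the barrier in this pair?

In this pair the lower barrier in electronic energy above the separated molecules at ωB97M-V/def2-TZVP//B3LYP-D3(BJ)/def2-SVP in the gas phase goes with the smaller share of its change in bond order that C2-C5 has made at the transition state.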